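The forecaster looked first at the two structures: `C1CCC([C:7](=[CH2:11])/[CH:4]=[CH:1]\[CH:9]=[CH:3]/[CH3:8])C1>>C1CCC(/[C:7]([CH3:11])=[CH:4]/[CH:1]=[CH:9]\[CH:3]=[CH2:8])C1`. The forecaster thought at once of one hydrogen travelling the length of a conjugated chain.

I read the drawing for myself before going on. The chain has seven carbons: C8, C3, C9, C1, C4, C7 and C11. C8 is the methyl end, and it carries H8. C11 is the methylene end. C7 stands next to C11 and carries a ring. That ring is a cyclopentyl ring of five carbons.

Which bonds must change? The H8-C8 bond breaks. The H8-C11 bond forms. C7-C11, C1-C4 and C3-C9 each drop to a single bond. C4-C7, C9-C1 and C8-C3 each rise to a double bond. I commit to that reading and name the step.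

As drawn, from left to right, this step is a [1,7]-sigmatropic hydrogen shift.

Now I follow the forecaster's reasoning, one point at a time. The forecaster reasoned that the methyl end and the methylene end were electronically similar. It concluded that H8 should sit almost symmetrically between C8 and C11. The forecaster judged that this transition state would be central. The forecaster expected the forming H8-C11 distance to be a bit longer than the breaking H8-C8 distance.

Then came the barrier. The forecaster assumed that the cyclopentyl group on C7 would leave the electronics alone and would add a little to the barrier. It reasoned that locking the flexible chain into a helical reactive shape would add a penalty in free energy. The forecaster concluded that the barrier should carry that penalty over the electronic cost.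

That is the forecast. Now I go to the calculation, and I begin with the geometry. I take the bond that breaks. The path opens with H8-C8 at 1.11 Å at the reactant end of the path. Next comes H8-C8 at 1.38 Å at the transition state. The forecast of 1.42 Å for H8-C8 is 0.04 Å longer than the calculated value and counts as a hit.

Now the bond that forms. The path closes with H8-C11 at 1.11 Å at the product end of the path. Back at the saddle point I find H8-C11 at 1.36 Å at the transition state. The forecast of 1.48 Å for H8-C11 is 0.12 Å longer than the calculated value. Side by side, H8-C11 at the transition state, 1.36 Å, and H8-C8, 1.38 Å, are about the same.

Distances alone leave one question open. How far has each bond travelled? Bond orders are Wiberg bond orders in the IAO basis and charges are IAO charges, at B3LYP-D3(BJ)/def2-SVP. The saddle point has a bond order of 0.46 for H8-C11 at the transition state and a bond order of 0.45 for H8-C8. I move along the chain next. The bonds drawn double on the left carry a bond order of 1.46 for C3-C9, a bond order of 1.44 for C1-C4 and a bond order of 1.35 for C7-C11. The bonds drawn double on the right carry a bond order of 1.37 for C8-C3, a bond order of 1.41 for C9-C1 and a bond order of 1.40 for C4-C7.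

Now I put the hydrogen's two bonds on a scale. H8-C11 has covered 49% of the way to its product bond order, and H8-C8 has covered 53% of the way to its product bond order. On average the two forming and breaking bonds stand at 51% of their change in bond order. The blind forecast that the transition state would be central holds: this is a central transition state. For the pair, H8-C8 and H8-C11 are about equally far along at the transition state. The path has a single stage.

What do the three atoms at the ends of the shift carry? I start with H8 with a charge of 0.14 e at the reactant end of the path, C8 with a charge of -0.38 e and C11 with a charge of -0.30 e. Then I read H8 with a charge of 0.16 e at the transition state, C8 with a charge of -0.34 e and C11 with a charge of -0.34 e.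

That leaves the energies. Energies are given in free energy (harmonic, 1 atm) at B3LYP-D3(BJ)/def2-TZVP//B3LYP-D3(BJ)/def2-SVP in the gas phase, unless something else is named, and a barrier is counted from the reactant at its lowest located minimum. I settle the two ends of the step, with a reaction energy in free energy (harmonic, 1 atm) between the separate, relaxed molecules of the two sides at B3LYP-D3(BJ)/def2-TZVP//B3LYP-D3(BJ)/def2-SVP in the gas phase that comes to -3.6 kcal/mol. How high is the climb between them? The calculation arrives at a barrier of 21.1 kcal/mol in free energy (harmonic, 1 atm) above the reactant at its lowest located minimum at B3LYP-D3(BJ)/def2-TZVP//B3LYP-D3(BJ)/def2-SVP in the gas phase. The blind forecast of 24.0 kcal/mol for the barrier in free energy (harmonic, 1 atm) above the reactant at its lowest located minimum at B3LYP-D3(BJ)/def2-TZVP//B3LYP-D3(BJ)/def2-SVP in the gas phase lies 2.9 kcal/mol over the calculated value.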